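A forecaster working from structures alone could see which atoms are bonded and which bond forms, but it had no number from the calculation. The reaction as drawn is `c1(c(C)c(C)oc2c1ccc1OC[C@@H]3C(c4cc(C)[cH:8][cH:4][c:5]4N[C@@H]3c12)(C)C)=O.[CH3:9]>>c12oc(c(c(c2ccc2OC[C@@H]3C(C4C=C([CH:8][C@@H:4]([C:5]=4N[C@@H]3c12)[CH3:9])C)(C)C)=O)C)C`. In kind, the step is an addition of a small carbon radical to a ring carbon of a six-membered aromatic ring. In the reactant, C4 carries a hydrogen and is bonded to C8 and to C5, and C5 bears the nitrogen. In the product, C4 carries both C9 and a hydrogen, and C8-C4 and C4-C5 are drawn as single bonds.

The forecaster reasoned that the methyl radical was nearly neutral in polarity, so polar effects should be small. It thought the nitrogen lone pair would make the ring electron rich. Attack at C4 should place spin on C5 next to the nitrogen, and that should give some extra stabilization. The forecaster judged that the ring methyl group and the gem-dimethyl carbon would sit away from C4, and it expected little hindrance there. It expected an electronic barrier close to that of methyl addition to simple benzene rings, perhaps a little lower. The forecaster argued that a free energy barrier should also carry the translational and rotational entropy lost in a bimolecular encounter. New low-frequency modes should partly offset that cost. The forecaster expected an exothermic step, since a carbon-carbon bond would form and the spin would spread over the ring. It reasoned that such a step should have an early transition state, so the forming bond should remain long.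

The energies come next. For these, numbers mean gas-phase free energy (low modes treated after Grimme, 1 atm and 298 K), counted from the isolated molecules. OrbMol v2 (a neural network potential) gave coordinates and energies. The step comes with a -7.3 kcal/mol reaction energy, between the separate, relaxed molecules of both sides. This addition has a barrier of 17.6 kcal/mol. The blind guess of 17.0 kcal/mol for the barrier lay 0.6 kcal/mol too low. The path was traced from one initial conformer.

The geometry remains. Within the ring, the calculation yields C8-C4 measuring 1.39 Å in the path's first minimum, C8-C4 at 1.41 Å at the saddle point and C8-C4 at 1.50 Å in the path's last minimum. The other ring bond on C4 shows C4-C5 measuring 1.39 Å at the reactant end, C4-C5 at 1.42 Å in the transition state and C4-C5 at 1.50 Å at the path's product end. The attacking methyl carbon shows C4-C9 measuring 1.54 Å at the end of the path and C4-C9 at 2.20 Å at the saddle point. The guess of 2.29 Å for C4-C9 came out 0.09 Å too long. The potential was fitted to ωB97M-V in def2-TZVPD. A shift fitted to DFT on steps of this kind raised the energy of the separated reactants by four tenths of a kcal/mol.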